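`C/[N:3]=[N+:2](\C)[N-:5]C(=O)C(F)(F)F.Br[C:9]#[CH:4]>>C[N:3]1[N:2](C)[N:5](C(=O)C(F)(F)F)[C:9](Br)=[CH:4]1`

`CC(=O)[N-:5]/[N+:2](C)=[N:3]/C.Br[C:9]#[CH:4]>>CC(=O)[N:5]1[N:2](C)[N:3](C)[CH:4]=[C:9]1Br`

The pair shown is made of two reactions of a single class: each time, from left to right as drawn, a 1,3-dipolar cycloaddition of an azimine to an alkyne.

The trifluoroacetyl member carries a trifluoroacetyl group on N5 and the acetyl member carries an acetyl group there; that is the single change between the two structures. On the left-hand side of each reaction stand two separate molecules, the open azimine chain and the alkyne. In the chain, N3 bears a methyl group and is double-bonded to N2, N2 bears a methyl group and a formal plus charge, and N5 bears the acyl group and a formal minus charge. The alkyne has bromine on C9 and hydrogen on C4.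

On the right-hand side of each reaction stands one molecule, a five-membered ring of N3, N2, N5, C9 and C4, with no formal charges. Two bonds are new in both reactions: N3-C4 and N5-C9. N3-N2 drops to a single bond, and C4-C9, triple on the left, is double on the right. No bond is gone outright. The changed group sits on N5 on both sides, directly on an atom whose bonds change: its carbonyl carbon is bonded to N5, and the three fluorines of the trifluoroacetyl member, or the three hydrogens of the acetyl member, stand on the next carbon along.

Either member's reaction energy is a difference between the separate, relaxed molecules of the two sides: right-hand side less left-hand side; lower means more negative or less positive, and a lower member is named only where the two differ by more than 1.0 kcal/mol; structures are not part of the comparison: reactants and products are those optimised at B3LYP-D3(BJ)/def2-SVP for both levels; neither the kind of energy nor the medium changes: each number is an electronic reaction energy in the gas phase.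

The trifluoroacetyl member's reaction energy at B3LYP/def2-SVP amounts to -57.1 kcal/mol, the acetyl member's to -59.4 kcal/mol: the acetyl member is lower in reaction energy by 2.3 kcal/mol.

At B3LYP-D3(BJ)/def2-SVP the reaction energy of the trifluoroacetyl member is -65.5 kcal/mol and that of the acetyl member -67.5 kcal/mol: the acetyl member is lower in reaction energy by 2.0 kcal/mol.

On paper, the acetyl member's reaction forwards and the trifluoroacetyl member's backwards add up to an exchange, whose energy is the acetyl member's reaction energy less the trifluoroacetyl member's.

Putting B3LYP-D3(BJ)/def2-SVP in place of B3LYP/def2-SVP shifts the trifluoroacetyl member's reaction energy by -8.4 kcal/mol and the acetyl member's by -8.1 kcal/mol; the difference was -2.3 kcal/mol and becomes -2.0 kcal/mol: a change of 0.3 kcal/mol.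

From 390 reactions of this class 590 pairs were formed and counted: by size, reaction energies shift by 8.0 kcal/mol in the median and differences change by 0.5 kcal/mol; eight in ten differences change by no more than 0.9 kcal/mol; of 477 pairs with a lower member at B3LYP/def2-SVP, that member is still the lower at B3LYP-D3(BJ)/def2-SVP in 439, the other one in none, and the call is too close in 38; this pair is one of the pairs counted for the class.

On a further pair from this class, estimate the difference at B3LYP-D3(BJ)/def2-SVP by the one at B3LYP/def2-SVP; eight times out of ten the two lie within 0.9 kcal/mol; the lower member stays the lower in 439 of 477 pairs that can be ranked; single reaction energies are shifted at least twice as much, 8.0 kcal/mol against 0.5 kcal/mol in the median; agreement between the two settings is counted; the accuracy of either level is a separate matter.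

This pair's own difference changes by 0.3 kcal/mol between the two settings, within the rule's 0.9 kcal/mol; and the acetyl member keeps the lower reaction energy from B3LYP/def2-SVP to B3LYP-D3(BJ)/def2-SVP.

How often such an estimate holds was counted on some computed cases of the class; for further cases it may hold less often.

With the geometries unchanged, a better level, ωB97M-V/def2-TZVP, gives reaction energies of -62.8 kcal/mol for the trifluoroacetyl member and -66.1 kcal/mol for the acetyl member.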